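The bonds to be made and broken are read from the reaction as drawn, `CC(C)[C:8]#[N+:9][CH-:1][C:7]1=[C:2]([CH3:6])CCC1>>CC(C)/[CH:8]=[N:9]/[CH:1]=[C:7]1/CCC[C:2]1=[CH2:6]`: H6-C8 forms and H6-C6 breaks. The step drawn here, read from left to right, is a [1,6] shift of hydrogen from a methyl group, cis to the dipole on the far carbon of the vinyl group, to the nitrile carbon of a C-vinyl nitrile ylide, giving a 2-azatriene. In the reactant, C6 is the methyl carbon on C2, and it carries H6 along with two further hydrogens. C2 is joined by a double bond to C7, and both atoms belong to a carbocycle of five atoms, closed by three methylene groups. C7 bears C1, which lies outside the ring, has one hydrogen and carries the formal negative charge. C1 is bonded to N9, which carries the formal positive charge, and this nitrogen is triple-bonded to C8, the carbon that holds an isopropyl group. H6 passes from C6 to C8. C6 is left with two hydrogens, and C6-C2 rises to a double bond. C2-C7 drops to a single bond, and C7-C1 rises to a double bond. In the product, C8 bears the former H6 and the isopropyl group and has a double bond to N9. The product carries no formal charges. As its zero a barrier has the reactant at its lowest located minimum; every barrier here is an electronic energy at B3LYP-D3(BJ)/def2-SVP; the structures are the gas-phase ones throughout, and a solvent model is laid on them in single-point calculations. This step has a barrier of 16.7 kcal/mol in a conductor-like polarizable continuum model of acetonitrile and one of 17.6 kcal/mol in the SMD (solvation model based on density) continuum model of acetonitrile, a shift of +0.9 kcal/mol with the change of model. In the class as counted, 166 steps, the barrier shifts by a median of +0.6 kcal/mol, in eight of ten steps by +0.5 kcal/mol to +0.8 kcal/mol; this step, itself counted, lies above that span. Where a further step of this class comes in, the barrier in the conductor-like model of acetonitrile plus 0.6 kcal/mol serves as the estimate of the one in the SMD model of acetonitrile, in most cases within 0.2 kcal/mol, the farthest that the span runs from its median; the margin is on the shift alone, not on how true either model is. Carried out on this step, the rule gives 16.7 kcal/mol plus 0.6 kcal/mol, that is 17.3 kcal/mol; the barrier computed in the SMD model of acetonitrile is 17.6 kcal/mol; the gap, 0.3 kcal/mol, lies outside the margin; the barrier in the conductor-like model of acetonitrile, left as it is, lies 0.9 kcal/mol from the value computed in the SMD model of acetonitrile.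

How often such an estimate holds was counted on some computed cases of the class; for further cases it may hold less often.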